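Which way round does the alkyne add to this ketene, and how high is the barrier each way?

Let's begin with the two molecules as drawn and look at what sits on the reacting atoms. In `C[C:7](=[O:2])[CH:3]=[C:5]=[O:4]` a methyl group stands on C7, and C7 also carries the acyl oxygen O2 through a double bond. Next along the chain comes C3, with one hydrogen, and then the ketene carbon C5, which holds O4. In `c1coc([C:8]#[CH:1])c1` the triple bond joins C1, which carries a hydrogen, to C8, which carries the furan ring. The open ends of the chain are O2 and C5, and the alkyne offers C1 and C8, so two bonds must form whichever way the partners meet.

That gives a fork, and the names of the paths tell you where the substituted carbon C8 lands. In the substituted carbon at ketene carbon path, O2-C1 and C5-C8 form, and the product is `C[c:7]1[cH:3][c:5](=[O:4])[c:8](-c2ccco2)[cH:1][o:2]1`. In the substituted carbon at acyl oxygen path, O2-C8 and C5-C1 form, and the product is `C[c:7]1[cH:3][c:5](=[O:4])[cH:1][c:8](-c2ccco2)[o:2]1`. Each product is drawn with a six-membered ring. The rest of the change is common to both paths: O2-C7 drops to a single bond, C7-C3 rises to a double bond, C3-C5 drops to a single bond, and the triple bond between C1 and C8 becomes a double bond.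

Here is what a blind forecast expected from the structures alone. The forecaster reasoned that C5 would be the electrophilic end of the ketene and that O2 would be its nucleophilic end. The forecaster thought that the furan ring would push electron density into the triple bond. It reasoned that C1 would then be the nucleophilic end of the alkyne and that C8 would tolerate positive character. The forecaster argued that C1 should pair with C5 and that O2 should close onto C8. The forecaster expected that the substituted carbon at acyl oxygen path would have the lower barrier. A size for the gap between the two barriers was guessed too.

What follows is electronic energy at ωB97M-V/def2-TZVP on geometries from B3LYP-D3(BJ)/def2-SVP in the gas phase wherever nothing else is named, with each barrier counted from the separated molecules. The blind forecast that the substituted carbon at acyl oxygen path would have the lower barrier holds: the barrier in electronic energy above the separated molecules at ωB97M-V/def2-TZVP//B3LYP-D3(BJ)/def2-SVP in the gas phase on the substituted carbon at ketene carbon path, 24.0 kcal/mol, is higher than that on the substituted carbon at acyl oxygen path, 17.3 kcal/mol. On the width of the gap, the blind forecast of 4.0 kcal/mol for the gap by which the substituted carbon at acyl oxygen path would lie below the other, both barriers taken in electronic energy above the separated molecules at ωB97M-V/def2-TZVP//B3LYP-D3(BJ)/def2-SVP in the gas phase, came out 2.7 kcal/mol too small. The substituted carbon at acyl oxygen path is favoured over the substituted carbon at ketene carbon path, of the paths computed, and the barrier in electronic energy above the separated molecules at ωB97M-V/def2-TZVP//B3LYP-D3(BJ)/def2-SVP in the gas phase of the substituted carbon at acyl oxygen path lies 6.7 kcal/mol below that of the substituted carbon at ketene carbon path. Beside those figures stands a second pair: the barrier in electronic energy above the separated molecules at B3LYP-D3(BJ)/def2-SVP in the gas phase on the substituted carbon at ketene carbon path, 16.3 kcal/mol, is higher than that on the substituted carbon at acyl oxygen path, 8.7 kcal/mol. Now compare the two products with the starting molecules. The reaction energy in electronic energy between the separate, relaxed molecules of the two sides at ωB97M-V/def2-TZVP//B3LYP-D3(BJ)/def2-SVP in the gas phase on the substituted carbon at ketene carbon path, -59.4 kcal/mol, and that on the substituted carbon at acyl oxygen path, -59.3 kcal/mol, are about the same.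

Next, let's walk each path up to its saddle point and see how the new bonds stand there. Bond orders are Wiberg bond orders in the IAO basis and charges are IAO charges, at B3LYP-D3(BJ)/def2-SVP. The transition state is early in both paths. Take the orientation with C8 at the ketene carbon: O2-C1 has covered 25% of the way to its product bond order at the transition state of the substituted carbon at ketene carbon path, and C5-C8 has covered 27% of the way to its product bond order. Now turn to the orientation with C8 at the acyl oxygen: O2-C8 has covered 1% of the way to its product bond order at the transition state of the substituted carbon at acyl oxygen path, and C5-C1 has covered 37% of the way to its product bond order. C5-C1 is further along than O2-C8 at the transition state of the substituted carbon at acyl oxygen path.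

The two alkyne carbons carry charges worth reading at each saddle point. With C8 at the ketene carbon, the calculation has C8 with a charge of -0.13 e at the transition state of the substituted carbon at ketene carbon path, beside C1 with a charge of -0.06 e. With C8 at the acyl oxygen, the optimised structure shows C8 with a charge of 0.08 e at the transition state of the substituted carbon at acyl oxygen path, beside C1 with a charge of -0.18 e. Now set the two ends of the ketene chain side by side across the pair. The charge on C5 at the transition state of the substituted carbon at ketene carbon path, 0.45 e, is more positive than that at the transition state of the substituted carbon at acyl oxygen path, 0.40 e. The charge on O2 at the transition state of the substituted carbon at acyl oxygen path, -0.49 e, is more negative than that at the transition state of the substituted carbon at ketene carbon path, -0.42 e.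

Does the charge on O2 at the transition state go along with the barrier in this pair?

In this pair the lower barrier in electronic energy above the separated molecules at ωB97M-V/def2-TZVP//B3LYP-D3(BJ)/def2-SVP in the gas phase goes with the more negative charge on O2 at the transition state.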